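Start with what hangs on the reacting atoms in `C/[N+:8]([O-:3])=[CH:6]/C1CC1.CO[CH:9]=[CH2:5]>>CO[C@@H:9]1[O:3][N:8](C)[C@H:6](C2CC2)[CH2:5]1`. In the left-hand molecule, C6 carries the cyclopropyl group and one hydrogen, N8 carries a methyl group and the formal plus charge, and O3 carries the formal minus charge. In the alkene, C9 carries the methoxy group and C5 is a bare methylene end. The step drawn here, read from left to right, is a 1,3-dipolar cycloaddition of a nitrone to an alkene.

The bonds that form are C6-C5 and O3-C9, and they close a five-membered ring of C9, O3, N8, C6 and C5. C6-N8 drops to a single bond, and C5-C9 drops to a single bond. The methoxy group ends up on C9, next to O3 in the ring, and the cyclopropyl group stays on C6, next to N8.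

The forecaster reasoned that the methoxy group should lower the climb through a donor-acceptor interaction with the nitrone's empty orbital at C6. The forecaster judged that the cyclopropyl group would add little to the barrier. It expected a moderately easy climb. The forecaster reasoned that swapping two pi bonds for two single bonds would release energy. It thought that the stabilisation lost from the nitrone would temper this somewhat.

To put a number on the climb, note that what follows is electronic energy at ωB97M-V/def2-TZVP on geometries from B3LYP-D3(BJ)/def2-SVP in the gas phase, with each barrier counted from the separated molecules, wherever nothing else is named. For the exo transition state, whose reacting atoms form a ring of five atoms, the calculation gives a barrier that comes to 12.3 kcal/mol above the separated molecules, in electronic energy at ωB97M-V/def2-TZVP//B3LYP-D3(BJ)/def2-SVP in the gas phase. The blind forecast of 12.0 kcal/mol for the barrier in electronic energy above the separated molecules at ωB97M-V/def2-TZVP//B3LYP-D3(BJ)/def2-SVP in the gas phase was 0.3 kcal/mol too low, which counts as a hit.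

Now ask where that count starts. The same saddle point, counted from the minimum at the reactant end of the path, carries a barrier that comes to 17.6 kcal/mol above the complex of the two partners, in electronic energy at ωB97M-V/def2-TZVP//B3LYP-D3(BJ)/def2-SVP in the gas phase. For the two zeros on the geometry's own method, counted from the complex of the two partners the barrier in electronic energy at B3LYP-D3(BJ)/def2-SVP in the gas phase is 7.4 kcal/mol higher than counted from the separated molecules. Keep basis-set superposition in mind: with a double-zeta basis, partners that sit close use each other's basis functions, so the complex and the saddle point both come out a few kcal/mol too low relative to the separated molecules.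

Next, keep the structures and change the method. Across the methods, one set of structures, the saddle point and the minima on both sides as optimised at B3LYP-D3(BJ)/def2-SVP, gives a barrier in electronic energy above the separated molecules in the gas phase of 7.3 kcal/mol at B3LYP-D3(BJ)/def2-SVP, 11.5 kcal/mol at M06-2X/6-311+G(d,p), 12.7 kcal/mol at ωB97X-D/6-311+G(d,p), 14.8 kcal/mol at ωB97X-D/def2-TZVP and 12.3 kcal/mol at ωB97M-V/def2-TZVP. Set against B3LYP-D3(BJ)/def2-SVP, M06-2X/6-311+G(d,p)//B3LYP-D3(BJ)/def2-SVP raises the barrier, counted from the separated molecules, by 4.2 kcal/mol; both barriers are in electronic energy in the gas phase. In the same way, set against B3LYP-D3(BJ)/def2-SVP, ωB97X-D/6-311+G(d,p)//B3LYP-D3(BJ)/def2-SVP raises the barrier, counted from the separated molecules, by 5.4 kcal/mol; both barriers are in electronic energy in the gas phase. Likewise, set against B3LYP-D3(BJ)/def2-SVP, ωB97X-D/def2-TZVP//B3LYP-D3(BJ)/def2-SVP raises the barrier, counted from the separated molecules, by 7.5 kcal/mol; both barriers are in electronic energy in the gas phase.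

Last comes the surrounding medium, back on the geometry's own method. Going from the gas phase to a conductor-like polarizable continuum model of toluene at B3LYP-D3(BJ)/def2-SVP, in electronic energy, raises the barrier, counted from the separated molecules, by 2.1 kcal/mol, and going from the gas phase to the SMD (solvation model based on density) continuum model of toluene at B3LYP-D3(BJ)/def2-SVP, in electronic energy, raises the barrier, counted from the separated molecules, by 2.3 kcal/mol. For the other medium, going from the gas phase to a conductor-like polarizable continuum model of acetonitrile at B3LYP-D3(BJ)/def2-SVP, in electronic energy, raises the barrier, counted from the separated molecules, by 3.8 kcal/mol, and going from the gas phase to the SMD (solvation model based on density) continuum model of acetonitrile at B3LYP-D3(BJ)/def2-SVP, in electronic energy, raises the barrier, counted from the separated molecules, by 3.5 kcal/mol.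

That leaves the ring at the end of the path. The step delivers a reaction energy of -32.4 kcal/mol between the minima at the two ends of the path, in electronic energy at ωB97M-V/def2-TZVP//B3LYP-D3(BJ)/def2-SVP in the gas phase. The geometry's own method reports a reaction energy of -25.6 kcal/mol between the minima at the two ends of the path, in electronic energy at B3LYP-D3(BJ)/def2-SVP in the gas phase. The whole step comes out with a reaction energy of -37.7 kcal/mol between the separate, relaxed molecules of the two sides, in electronic energy at ωB97M-V/def2-TZVP//B3LYP-D3(BJ)/def2-SVP in the gas phase. The blind forecast of -30.0 kcal/mol for the reaction energy in electronic energy between the separate, relaxed molecules of the two sides at ωB97M-V/def2-TZVP//B3LYP-D3(BJ)/def2-SVP in the gas phase was 7.7 kcal/mol too high.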